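Let us put the step on the board: `[CH:5]#[N+:6][CH2-:7].CN(C)C(=O)[CH:8]=[CH2:2]>>CN(C)C(=O)[C@H:8]1[CH2:7][N:6]=[CH:5][CH2:2]1`. The forecaster reasoned that the dimethylamide group on C8 would draw electron density out of the alkene. The step drawn here, read from left to right, is a 1,3-dipolar cycloaddition of a nitrile ylide to an alkene. Partner A is `[CH:5]#[N+:6][CH2-:7]`, which bears C5, N6 and C7, and partner B is `[CH2:2]=[CH:8]C(=O)N(C)C`, which bears C2 and C8.

We read the drawing before anything else. C5 and C7 are the two ends of partner A, with N6 between them. C2 is the bare methylene end of the alkene, and C8 is the carbon that carries the dimethylamide group. As drawn, C5 joins C2 and C7 joins C8, so two new bonds form and a ring closes. The product `CN(C)C(=O)[C@@H]1CC=NC1` is a five-membered ring.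

Now we follow the forecaster's line of thought. The forecaster reasoned that partner A would be a high-lying dipole and that its frontier interaction with partner B would be strong. The forecaster argued that this should keep the barrier down. C7 was thought to be the negatively polarized end of the dipole, but as a guide to reactivity this is probably mistaken: the nucleophilic end of a simple nitrile ylide is usually the nitrile carbon, here C5. From its premise the forecaster judged, probably wrongly, that bonding C7 to the substituted carbon C8 would be the less natural pairing. It concluded that this pairing should lift the barrier somewhat.

The same drawing led to a guess at the geometry. The forecaster expected C5-C2 to be the shorter of the two forming bonds at the transition state since it ends at the bare carbon C2. C7-C8 should be the longer one since it forms at the carbon that carries the amide. The forecaster reasoned that both bonds would stay far from single-bond length and that the partners would be only slightly distorted. It concluded that the transition state would lie early on the path.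

Now we turn to the calculation. Along the path the bonds change in one stage. The saddle point on our board has a single imaginary frequency of 315i cm-1. In that mode, C5-C2 makes up 74% of the stretching of the two forming bonds in the imaginary mode, and C7-C8 makes up 26% of the stretching of the two forming bonds in the imaginary mode.

How far apart do the reacting ends stand at the saddle point? The optimised structure has C5-C2 at 2.29 Å at the transition state. The forecast of 2.25 Å for C5-C2 turned out 0.04 Å too short, which counts as a hit. At the other end of the dipole we find C7-C8 at 2.72 Å. The forecast of 2.45 Å for C7-C8 turned out 0.27 Å too short. For comparison, the closed ring has C5-C2 at 1.51 Å at the product end of the path and C7-C8 at 1.57 Å.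

Next we ask how far the bonding itself has come. For this question, bond orders are Wiberg bond orders in the IAO basis and charges are IAO charges, at B3LYP-D3(BJ)/def2-SVP. The bond order of C7-C8 at the transition state, 0.16, is smaller than that of C5-C2, 0.28. Two bonds that the partners bring with them also belong on the board, and the calculation has C2-C8 with a bond order of 1.64 at the transition state and N6-C7 with a bond order of 1.51. On average the two forming bonds stand at 22% of their change in bond order. The blind forecast that the transition state would be early holds: this is an early transition state.

What about charge between the partners? At the saddle point, partner A has given up 0.17 e of charge at the transition state, and partner B has taken up 0.17 e of charge at the transition state. On the atom C5 we can set two points of the path side by side, with a charge of -0.24 e on C5 at the reactant end of the path and a charge of -0.08 e on C5 at the transition state.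

That leaves the energies. For all that comes next, unless something else is named, an energy here is an electronic energy at ωB97M-V/def2-TZVP on geometries from B3LYP-D3(BJ)/def2-SVP in the gas phase and a barrier is counted from the separated molecules. Reaching the geometry of the saddle point comes at a price for each partner, and the electronic distortion energy of partner A at B3LYP-D3(BJ)/def2-SVP in the gas phase, 7.1 kcal/mol, is larger than that of partner B, 2.9 kcal/mol. Against that price we write an electronic interaction energy of -12.0 kcal/mol between the two distorted partners at the transition state at B3LYP-D3(BJ)/def2-SVP in the gas phase. Between the two ends of the step the calculation places a -77.9 kcal/mol reaction energy between the separate, relaxed molecules of the two sides, in electronic energy at ωB97M-V/def2-TZVP//B3LYP-D3(BJ)/def2-SVP in the gas phase.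

How high is the climb? On the board we write a barrier of 5.2 kcal/mol above the complex of the two partners, in electronic energy at ωB97M-V/def2-TZVP//B3LYP-D3(BJ)/def2-SVP in the gas phase. Beneath it goes a barrier of 0.5 kcal/mol above the separated molecules, in electronic energy at ωB97M-V/def2-TZVP//B3LYP-D3(BJ)/def2-SVP in the gas phase. The blind forecast of 8.0 kcal/mol for the barrier in electronic energy above the separated molecules at ωB97M-V/def2-TZVP//B3LYP-D3(BJ)/def2-SVP in the gas phase turned out 7.5 kcal/mol too high.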